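`CC(C)/[CH:7]=[S+:1]/[O-:8].COC(=O)CC[C:6]#[CH:9]>>COC(=O)CC[C:6]1=[CH:9][O:8][S:1][C@@H:7]1C(C)C`

`CC(C)/[CH:7]=[S+:1]/[O-:8].CCCC[C:6]#[CH:9]>>CCCC[C:6]1=[CH:9][O:8][S:1][C@H:7]1C(C)C`

One class holds both reactions shown: taken from left to right as drawn, either one is a 1,3-dipolar cycloaddition of a sulfine (a thiocarbonyl oxide) to an alkyne.

The same sulfine stands on the left-hand side of both the (methoxycarbonyl)methyl member and the propyl member: C7 carries an isopropyl group and one hydrogen and is double-bonded to S1, which bears a formal positive charge, and S1 is singly bonded to O8, which bears a formal negative charge. Its partner in each case is a terminal alkyne, with C6 triple-bonded to C9 and a hydrogen on C9. The right-hand side of each reaction is a single molecule without formal charges, a five-membered ring running through C6, C9, O8, S1 and C7. Two bonds form, the same in both members: C7-C6 and O8-C9. C7-S1 drops to a single bond, and C6-C9 is a double bond on the right-hand side. The one changed group stands on the chain at C6. In the (methoxycarbonyl)methyl member, C6 carries a methylene carbon that bears the (methoxycarbonyl)methyl group; in the propyl member, that methylene carbon bears the propyl group. On both sides of each reaction, this methylene carbon lies between the changed group and C6.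

What is compared throughout is the electronic reaction energy in the gas phase; at neither level is a structure relaxed again: reactants and products stand as optimised at B3LYP-D3(BJ)/def2-SVP; either member's reaction energy is a difference between the separate, relaxed molecules of the two sides: right-hand side less left-hand side; reaction energies are ranked with their signs, the more negative being the lower, and not ranked at 1.0 kcal/mol or less apart.

At B3LYP/def2-SVP the reaction energy of the (methoxycarbonyl)methyl member is -55.9 kcal/mol and that of the propyl member -54.6 kcal/mol; the difference comes to 1.3 kcal/mol, and the lower value belongs to the (methoxycarbonyl)methyl member.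

The (methoxycarbonyl)methyl member has a reaction energy of -66.8 kcal/mol at B3LYP-D3(BJ)/def2-SVP, the propyl member one of -65.2 kcal/mol; the (methoxycarbonyl)methyl member's reaction energy is the lower of the two, by 1.6 kcal/mol.

Run the propyl member's reaction forwards and the (methoxycarbonyl)methyl member's backwards, on paper: the energy of that exchange is the propyl member's reaction energy less the (methoxycarbonyl)methyl member's.

The (methoxycarbonyl)methyl member's reaction energy shifts by -10.9 kcal/mol between B3LYP/def2-SVP and B3LYP-D3(BJ)/def2-SVP; the propyl member's shifts by -10.6 kcal/mol; that takes the difference from +1.3 kcal/mol to +1.6 kcal/mol: a change of 0.3 kcal/mol.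

For this class the count runs over 566 pairs, which draw on 461 reactions: 0.7 kcal/mol is the median size of a difference's change, 8.4 kcal/mol that of a reaction energy's shift; in eight pairs out of ten the change is 1.3 kcal/mol or less; for the 429 pairs that can be ranked at B3LYP/def2-SVP, the ranking at B3LYP-D3(BJ)/def2-SVP is the same in 390, reversed in 1 and too close to call in 38; that count includes this pair.

If a further pair from the class is to be judged, the difference at B3LYP/def2-SVP serves as the estimate at B3LYP-D3(BJ)/def2-SVP, to within 1.3 kcal/mol eight times out of ten; in 390 of the 429 ranked pairs the lower member stays the same; for a single reaction energy the median shift is 8.4 kcal/mol, two times the difference's 0.7 kcal/mol or more; what is measured is the change of level, not the error of either level.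

The rule, applied to this pair, misses by 0.3 kcal/mol, within the 1.3 kcal/mol allowed; at B3LYP/def2-SVP as at B3LYP-D3(BJ)/def2-SVP, the lower reaction energy belongs to the (methoxycarbonyl)methyl member.

How often such an estimate holds was counted on some computed cases of the class; for further cases it may hold less often.

Oxidised sulfur needs a larger basis than def2-SVP. B3LYP-D3(BJ)/def2-SVP puts the reaction energies too low: on the same geometries ωB97M-V/def2-TZVP gives -52.6 kcal/mol for the (methoxycarbonyl)methyl member and -51.8 kcal/mol for the propyl member.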